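What changes in this ring closure when the alkyne carries a trifluoromethyl group in place of a 4-fluorophenyl group?

Start with the drawings. The trifluoromethyl member is `FC(F)(F)[C:8]([CH:4]=[C:1]=[O:3])=[O:10].FC(F)(F)[C:2]#[CH:6]>>FC(F)(F)[c:8]1[cH:4][c:1](=[O:3])[c:2](C(F)(F)F)[cH:6][o:10]1`, and the 4-fluorophenyl member is `FC(F)(F)[C:8]([CH:4]=[C:1]=[O:3])=[O:10].Fc1ccc([C:2]#[CH:6])cc1>>Fc1ccc(-[c:2]2[c:1](=[O:3])[cH:4][c:8](C(F)(F)F)[o:10][cH:6]2)cc1`. Both members share the ketene `[O:3]=[C:1]=[CH:4][C:8](=[O:10])C(F)(F)F`. Its C8 bears a trifluoromethyl group and the carbonyl oxygen O10, and C4 links C8 to C1, which carries O3. The alkyne is `[CH:6]#[C:2]C(F)(F)F` in one member and `[CH:6]#[C:2]c1ccc(F)cc1` in the other. Its C6 bears a hydrogen in both, and its C2 bears the group we vary. Two bonds form, O10-C6 and C1-C2. The product `O=c1cc(C(F)(F)F)occ1C(F)(F)F` holds a six-membered ring.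

The changed group therefore sits directly on an atom that gains a bond, and C6, the neighbour of C2, gains a bond as well. That leaves several open questions. How high is the barrier in each member? Is it still the same transition state? What charge sits on the reacting atoms? Where does the step end?

Unless something else is named, an energy here is an electronic energy at ωB97M-V/def2-TZVP on geometries from B3LYP-D3(BJ)/def2-SVP in the gas phase, and a barrier is counted from the separated molecules. For the barrier, going from the 4-fluorophenyl member to the trifluoromethyl member lowers the barrier in electronic energy above the separated molecules at ωB97M-V/def2-TZVP//B3LYP-D3(BJ)/def2-SVP in the gas phase by 2.4 kcal/mol, from 23.7 kcal/mol to 21.3 kcal/mol.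

Now the transition states. By bond order is meant the Wiberg bond order in the IAO basis, by charge the IAO charge, at B3LYP-D3(BJ)/def2-SVP. In the calculation, the transition state is early in both members.

The group stands on C2. What charge does that end of the new C1-C2 bond carry? The charge on C2 at the transition state of the trifluoromethyl member, -0.18 e, is more negative than that at the transition state of the 4-fluorophenyl member, -0.09 e. C1, at the other end of that bond, carries a charge of 0.47 e on C1 at the transition state of the trifluoromethyl member, next to a charge of 0.45 e on C1 at the transition state of the 4-fluorophenyl member.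

Then comes the new O10-C6 bond, one atom along the alkyne. What does C6 hold? The charge on C6 at the transition state of the trifluoromethyl member, 0.00 e, is more positive than that at the transition state of the 4-fluorophenyl member, -0.04 e. For the remaining measures of the transition state, the two members are about the same in the mean share of their change in bond order that the two forming bonds have made, the charge on O10 and the synchronicity, all at the transition state.

Where does the step end? The reaction energy in electronic energy between the separate, relaxed molecules of the two sides at ωB97M-V/def2-TZVP//B3LYP-D3(BJ)/def2-SVP in the gas phase for the 4-fluorophenyl member, -54.8 kcal/mol, is higher than that for the trifluoromethyl member, -60.0 kcal/mol.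

And the barrier with the method behind the geometries? The barrier in electronic energy above the separated molecules at B3LYP-D3(BJ)/def2-SVP in the gas phase for the trifluoromethyl member, 13.6 kcal/mol, is lower than that for the 4-fluorophenyl member, 16.0 kcal/mol.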